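`C/[N+:2]([O-:7])=[CH:1]/C1CC1.C/[CH:6]=[CH:9]/C=O`

I start with the drawing. C1 carries a cyclopropyl ring and one hydrogen, and it is double-bonded to N2. N2 carries a methyl group and O7. N2 holds the positive formal charge and O7 the negative one. In the second molecule, C6 carries a methyl group, C9 carries a formyl group, and C9-C6 is a double bond. Here is the whole step with its labels: `C/[N+:2]([O-:7])=[CH:1]/C1CC1.C/[CH:6]=[CH:9]/C=O>>C[N:2]1[O:7][C@@H:6](C)[C@H:9](C=O)[C@@H:1]1C1CC1`.

As drawn, from left to right, this step is a 1,3-dipolar cycloaddition of a nitrone to an alkene.

Now I read the changes off the two sides. C1-C9 forms. O7-C6 forms. That makes two new bonds. C1-N2 drops to a single bond. C9-C6 drops to a single bond. The product as drawn has a five-membered ring. Its members are N2, O7, C6, C9 and C1. The formal charges on N2 and O7 are gone from the product as drawn. The formyl group stays on C9 and the cyclopropyl ring stays on C1. The methyl groups stay on N2 and C6. The product is drawn with three stereocentres, at C6, C9 and C1.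

That settles the bond list, and I commit to it. The drawing gives me structures and bonds. The heights along the way have to come from the calculation.

The level is B3LYP-D3(BJ)/def2-SVP in the gas phase, the energies are given in electronic energy and a barrier is counted from the complex of the two partners, unless something else is named. Bond orders are Wiberg bond orders in the IAO basis.

I take the path from the reactant end. The atoms to watch are C1 and C9, then O7 and C6. 3% into the stretch of the path in which the bonds change, the electronic energy at B3LYP-D3(BJ)/def2-SVP in the gas phase stands at 5.8 kcal/mol above the complex of the two partners; C1-C9 is 2.87 Å long (bond order 0.04), O7-C6 is 2.45 Å long (0.09).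

Where does the transition state lie? The transition state is reached at 55% of the stretch of the path in which the bonds change.

How far have the two forming bonds come at that point? The two forming bonds have made 43% of their change in bond order at the transition state, on average: by that measure (under 40% early, over 60% late) it is central; where it lies on the way, in per cent of the stretch, is another measure.

How high is the climb to it? The path carries a barrier of 17.2 kcal/mol in electronic energy above the complex of the two partners at B3LYP-D3(BJ)/def2-SVP in the gas phase. Right beside it stands a barrier of 19.2 kcal/mol in electronic energy above the complex of the two partners at ωB97M-V/def2-TZVP//B3LYP-D3(BJ)/def2-SVP in the gas phase.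

The shape of this transition state is exo, counted by the formyl group on C9, and s-trans. The path has a single stage.

I go on down the path and return to the same two pairs of atoms, C1 with C9 and O7 with C6. 98% into the stretch of the path in which the bonds change, the electronic energy at B3LYP-D3(BJ)/def2-SVP in the gas phase stands at 4.7 kcal/mol below the complex of the two partners; C1-C9 is 1.72 Å long (bond order 0.85), O7-C6 is 1.49 Å long (0.89).

The path goes on beyond the point at 98% of that stretch: the energy there is still 6.8 kcal/mol above the minimum at the product end of the path. The step has a -11.5 kcal/mol reaction energy in electronic energy between the minima at the two ends of the path at B3LYP-D3(BJ)/def2-SVP in the gas phase.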